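`[OH+]=C([CH:6]=[CH2:3])/[CH:9]=[CH:5]/[Br:4]`

The bonds at stake are C3-C5, C3-C6 and C9-C5, and the reaction as drawn carries all three: `[OH+]=C([CH:6]=[CH2:3])/[CH:9]=[CH:5]/[Br:4]>>OC1=[CH:9][C@@H:5]([Br:4])[CH2:3][CH+:6]1`. As drawn, from left to right, this step is a Nazarov cyclisation.

What is the reactant? It is an open chain of five carbons with an oxygen on the middle carbon. That oxygen is double-bonded to the middle carbon, bears one hydrogen and holds the formal positive charge. On one side of the middle carbon stands a vinyl group: C6 is attached to the middle carbon, and C3 is its methylene end. On the other side stands a bromovinyl group: C9 is attached to the middle carbon, and C5 is its outer end. Across the double bond between C9 and C5, the middle carbon and the bromine are drawn trans.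

What sits at the reacting atoms? C3 bears two hydrogens. C6 and C9 bear one hydrogen each. C5 bears one hydrogen and the bromine.

Which atoms become bonded? The two outer ends of the chain, C3 and C5, are joined, and C3-C5 is the new bond. C3-C6 drops to a single bond. C9-C5 drops to a single bond.

What is new in the product? It holds a ring of five carbons. C3 is now a ring methylene, and C5 is a stereocentre, drawn with one defined configuration. The middle carbon bears a hydroxyl group and a double bond to C9, and the formal positive charge stands on C6.

Both barriers count from the reactant at its lowest located minimum, at B3LYP-D3(BJ)/def2-SVP in the gas phase, with geometries and harmonic frequencies of that level; in this class one molecule passes through the saddle point. Added here is the change in zero-point energy, the energy that a molecule's vibrations keep even at absolute zero. The barrier goes from 24.6 kcal/mol in electronic energy to 23.8 kcal/mol with zero-point energy: by -0.8 kcal/mol. Four in five of 133 counted reactions of the class show a correction from -1.0 kcal/mol to -0.5 kcal/mol, median -0.8 kcal/mol. Among these reactions a correction of -0.8 kcal/mol brought the electronic barrier to the one with zero-point energy, within a margin of 0.3 kcal/mol, in at least four cases in five. For this reaction the median correction gives 23.8 kcal/mol, the computed barrier 23.8 kcal/mol: a gap of 0.0 kcal/mol, inside the margin.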